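`CO[C:4]1=[CH:5][CH:2]=[CH:9][CH2:1][S:6](=O)(=O)[CH2:3]1>>CO[C:4](/[CH:5]=[CH:2]\[CH:9]=[CH2:1])=[CH2:3].O=[S:6]=O`

`O=[S:6]1(=O)[CH2:1][CH:9]=[CH:2][CH:5]=[C:4](Cc2ccccc2)[CH2:3]1>>O=[S:6]=O.c1ccc(C[C:4](/[CH:5]=[CH:2]\[CH:9]=[CH2:1])=[CH2:3])cc1`

Read from left to right, both reactions drawn here are of one class: each is a cheletropic loss of sulfur dioxide from a 2,7-dihydrothiepine 1,1-dioxide to a hexa-1,3,5-triene whose middle double bond is cis along the chain.

The methoxy member and the benzyl member share one skeleton: a seven-membered ring of six carbons and one sulfur, the sulfur bearing two oxygens. Going round the ring from the sulfur S6, the atoms are the methylene carbon C1, then C9 and C2, joined by a double bond, then C5 and C4, joined by another double bond, and finally the methylene carbon C3, which is bonded to S6. In both members two bonds break, C1-S6 and C3-S6, and no new connection between atoms appears. Along the carbon chain, in the same step, C1-C9, C2-C5 and C4-C3 each rise to a double bond, while C9-C2 and C5-C4 each drop to a single bond. The one group that is changed sits on C4: a methoxy group, attached through its oxygen, in the methoxy member, and a benzyl group, a methylene carbon carrying a phenyl ring, in the benzyl member. C4 keeps all its connections to other atoms and stands next to C3, one of the two carbons that lose their bond to S6. The products are sulfur dioxide, holding S6 and its two oxygens, and an open chain of six carbons running from C3 through C4, C5, C2 and C9 to C1, with the methoxy group or the benzyl group still on C4.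

Every barrier below is computed at B3LYP-D3(BJ)/def2-SVP in the gas phase; a gap is called only where it is larger than 1.0 kcal/mol; both kinds of energy rest on the geometries computed at B3LYP-D3(BJ)/def2-SVP, and the harmonic frequencies are computed there too; the two barriers have the same kind of zero: the reactant at its lowest located minimum; to get the zero-point-corrected energy, the harmonic vibrations' zero-point energy is added to the electronic energy.

For the methoxy member the barrier in electronic energy is 17.4 kcal/mol, for the benzyl member it is 18.9 kcal/mol, a gap of 1.5 kcal/mol with the methoxy member as the lower.

The methoxy member's barrier stands at 15.2 kcal/mol and the benzyl member's at 16.5 kcal/mol in the zero-point-corrected energy; the gap is 1.3 kcal/mol, and the lower barrier is the methoxy member's.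

Between electronic energy and the zero-point-corrected energy the two barriers move by -2.2 kcal/mol (the methoxy member) and -2.4 kcal/mol (the benzyl member); the gap, the benzyl member's barrier less the methoxy member's, goes from +1.5 kcal/mol to +1.3 kcal/mol: a move of 0.2 kcal/mol.

Taking the counted pairs of the class together, 128 pairs of 92 reactions, the median size of a barrier's move is 2.8 kcal/mol, that of a gap's move 0.1 kcal/mol; 0.2 kcal/mol or less is the move of eight gaps in ten; where the gap is called in electronic energy, in 67 pairs, the order holds in the zero-point-corrected energy in 62, turns in none and is too close to call in 5; the count takes in this pair too.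

As for a further pair of this class, the gap in electronic energy stands for the gap in the zero-point-corrected energy, give or take 0.2 kcal/mol in eight cases of ten; a barrier by itself moves by 2.8 kcal/mol in the median, at least twice as far as a gap (0.1 kcal/mol); none of these numbers says how accurate the harmonic treatment is.

Worked on this pair: a move of 0.2 kcal/mol, within the allowance of 0.2 kcal/mol; the pair's order holds: the methoxy member has the lower barrier in electronic energy and in the zero-point-corrected energy.

How often such an estimate holds was counted on some computed cases of the class; for further cases it may hold less often.

Outside that comparison, on the same geometries, the more reliable ωB97M-V/def2-TZVP gives electronic barriers of 34.6 kcal/mol for the methoxy member and 37.0 kcal/mol for the benzyl member.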